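`C1CC([CH2:11]/[CH:7]=[CH:4]\[CH:1]=[CH:3]/[CH:9]=[CH2:6])C1>>C1CC(/[CH:11]=[CH:7]/[CH:4]=[CH:1]\[CH:3]=[CH:9]/[CH3:6])C1`

`OC[CH2:11]/[CH:7]=[CH:4]\[CH:1]=[CH:3]/[CH:9]=[CH2:6]>>OC/[CH:11]=[CH:7]/[CH:4]=[CH:1]\[CH:3]=[CH:9]/[CH3:6]`

Read from left to right, both reactions drawn here are of one class: each is a [1,7]-sigmatropic hydrogen shift.

Same in the cyclobutyl member and the hydroxymethyl member: an open chain of seven carbons, C11-C7-C4-C1-C3-C9-C6, with three conjugated double bonds at C7-C4, C1-C3 and C9-C6. So each reactant is a heptatriene with a substituent at its saturated end. C6 is a terminal methylene end. C11 is a saturated carbon with two hydrogens, one of them H11, and it carries one further group. The bond changes are the same in both reactions: H11-C6 forms and H11-C11 breaks. C7-C4, C1-C3 and C9-C6 each drop to a single bond, while C11-C7, C4-C1 and C3-C9 each rise to a double bond. The one thing changed is the group on C11. In the cyclobutyl member it is a ring of four carbons, attached through one ring carbon; in the hydroxymethyl member it is a methylene carbon bearing a hydroxyl group. Either way it sits directly on a reacting atom, and none of its own bonds forms or breaks. In each product, C11 is an alkene carbon with the group and one hydrogen, C6 is a methyl carbon holding the former H11, and the chain is still a conjugated triene.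

At 1.0 kcal/mol or less a gap counts as too close to call; a barrier means, for both members, the height above the reactant at its lowest located minimum; the level and the medium stay the same throughout: B3LYP-D3(BJ)/def2-SVP, in the gas phase; each structure is optimised at B3LYP-D3(BJ)/def2-SVP, and the harmonic frequencies are computed on it at the same level; 298.15 K and 1 atm, ideal gas, are the conditions of the free energies.

In electronic energy, the cyclobutyl member has a barrier of 20.7 kcal/mol and the hydroxymethyl member one of 23.3 kcal/mol: the two lie 2.6 kcal/mol apart, and the cyclobutyl member has the lower barrier.

In free energy one finds a barrier of 19.9 kcal/mol for the cyclobutyl member and of 21.8 kcal/mol for the hydroxymethyl member: the cyclobutyl member has the lower barrier, by 1.9 kcal/mol.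

The cyclobutyl member's barrier moves by -0.8 kcal/mol from electronic energy to free energy, the hydroxymethyl member's by -1.5 kcal/mol; the hydroxymethyl member's barrier less the cyclobutyl member's makes a gap of +2.6 kcal/mol before the change and of +1.9 kcal/mol after, a move of 0.7 kcal/mol.

Over 164 counted pairs, made of 66 reactions of this class, barriers move by 0.7 kcal/mol in the median, gaps by 0.3 kcal/mol, each taken without its sign; in eight of ten pairs the gap moves by 0.7 kcal/mol at most; where the gap is called in electronic energy, in 102 pairs, the order holds in free energy in 79, turns in none and is too close to call in 23; this pair is one of those counted.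

When a further pair of the class is taken up, what the gap is in electronic energy serves as the estimate in free energy, and eight of ten stay within 0.7 kcal/mol of that; a single barrier is another matter: its median move, 0.7 kcal/mol, is at least twice the gap's, 0.3 kcal/mol; these numbers leave aside how near the harmonic treatment comes to the truth.

Worked on this pair: a move of 0.7 kcal/mol, within the allowance of 0.7 kcal/mol; the cyclobutyl member has the lower barrier in electronic energy and in free energy alike: the order holds.

How often such an estimate holds was counted on some computed cases of the class; for further cases it may hold less often.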